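Let us put the step on the board: `C/[CH:2]=[C:3](C)\[C:7](N)=[C:9](/N)O>>C[CH:2]1[C:9](N)(O)[C:7](N)=[C:3]1C`.

We start with the groups. C2 carries a hydrogen and a methyl group, and C3 beside it carries a methyl group. C7 carries an amino group, and C9, at the far end of the four reacting carbons, carries an amino group and a hydroxyl group. The reactant has two carbon-carbon double bonds, one between C2 and C3 and one between C7 and C9, joined by the single bond between C3 and C7. In the product, C2 and C9 are bonded, and the four carbons make a four-membered ring. So C9-C2 is the new bond, C9-C7 drops to a single bond, C3-C2 drops to a single bond, and C7-C3 rises to a double bond. At the saddle point, the reacting atoms form a ring of four atoms.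

The saddle point and the minima on both sides were optimised at B3LYP-D3(BJ)/def2-SVP in the gas phase, and every other level here is a single point on those geometries. How high is the barrier to this ring closure? How far does that number differ from one level to another?

We fix the convention first: the level is B3LYP-D3(BJ)/def2-SVP in the gas phase and the energies are given in electronic energy, unless something else is named; a barrier is counted from the minimum at the reactant end of the path.

Which way does each single point shift the barrier? We begin with the single point that keeps the basis set of the geometry's level: set against B3LYP-D3(BJ)/def2-SVP, B3LYP/def2-SVP//B3LYP-D3(BJ)/def2-SVP moves the barrier, counted from the minimum at the reactant end of the path, by 0.1 kcal/mol, which counts as about the same, both in electronic energy in the gas phase. The second single point has another functional and another basis set: set against B3LYP-D3(BJ)/def2-SVP, M06-2X/def2-TZVP//B3LYP-D3(BJ)/def2-SVP raises the barrier, counted from the minimum at the reactant end of the path, by 3.0 kcal/mol, both in electronic energy in the gas phase. The third has a further functional on that basis set, and in the calculation set against B3LYP-D3(BJ)/def2-SVP, ωB97M-V/def2-TZVP//B3LYP-D3(BJ)/def2-SVP raises the barrier, counted from the minimum at the reactant end of the path, by 1.5 kcal/mol, both in electronic energy in the gas phase.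

Now for the barriers themselves, in that order. The geometry's own level has a barrier in electronic energy above the minimum at the reactant end of the path at B3LYP-D3(BJ)/def2-SVP in the gas phase that comes to 44.8 kcal/mol. The first single point comes out with a barrier in electronic energy above the minimum at the reactant end of the path at B3LYP/def2-SVP//B3LYP-D3(BJ)/def2-SVP in the gas phase that comes to 44.9 kcal/mol. The second carries a barrier in electronic energy above the minimum at the reactant end of the path at M06-2X/def2-TZVP//B3LYP-D3(BJ)/def2-SVP in the gas phase that comes to 47.8 kcal/mol. The third arrives at a barrier in electronic energy above the minimum at the reactant end of the path at ωB97M-V/def2-TZVP//B3LYP-D3(BJ)/def2-SVP in the gas phase that comes to 46.2 kcal/mol.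

One more question belongs to this path: what separates its two ends? The geometry's own level has a 13.5 kcal/mol reaction energy in electronic energy between the minima at the two ends of the path at B3LYP-D3(BJ)/def2-SVP in the gas phase. For the first single point we write down a 12.7 kcal/mol reaction energy in electronic energy between the minima at the two ends of the path at B3LYP/def2-SVP//B3LYP-D3(BJ)/def2-SVP in the gas phase. The second carries a 10.8 kcal/mol reaction energy in electronic energy between the minima at the two ends of the path at M06-2X/def2-TZVP//B3LYP-D3(BJ)/def2-SVP in the gas phase. The third gives an 8.7 kcal/mol reaction energy in electronic energy between the minima at the two ends of the path at ωB97M-V/def2-TZVP//B3LYP-D3(BJ)/def2-SVP in the gas phase.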